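At the reactant end of the path, before any bond has started to change, there are two separate molecules, and the labels on their reacting atoms stay with them through the whole step: `O=c1o[c:9](-c2ccccc2)[cH:3][cH:6][cH:8]1.OC[C:7]#[CH:2]>>O=C1O[C@:9]2(c3ccccc3)[CH:3]=[CH:6][C@H:8]1[CH:2]=[C:7]2CO`.

The step drawn here, read from left to right, is a Diels-Alder reaction of a 2-pyrone with an alkyne.

What is the first molecule? `O=c1[cH:8][cH:6][cH:3][c:9](-c2ccccc2)o1` is a six-membered ring of five carbons and one oxygen, a cyclic ester, with its carbonyl carbon bonded to the ring oxygen. Going round from the ring oxygen the other way, one meets C9, C3, C6 and C8, and C8 closes the ring at the carbonyl carbon. Written with alternating bonds, the ring has a double bond between C9 and C3, another between C6 and C8, and a single bond C6-C3. These four carbons are the diene.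

What is the second molecule? `[CH:2]#[C:7]CO` is a chain of three carbons with a hydroxyl group at one end and a carbon-carbon triple bond at the other. The triple bond is C2-C7.

What sits at the reacting atoms? C9 carries the phenyl group and is bonded to the ring oxygen. C8 carries a hydrogen and is bonded to the carbonyl carbon. C3 and C6 each carry a hydrogen. On the alkyne, C2 carries a hydrogen and C7 carries the hydroxymethyl group.

Which bonds form? There are two new bonds, C8-C2 and C9-C7. The carbon next to the carbonyl group thus meets the alkyne carbon that bears hydrogen, and the carbon with the phenyl group meets the alkyne carbon with the hydroxymethyl group. No bond breaks in the drawn step, and the ester group stays whole.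

Which bonds change their order? C3-C9 drops to a single bond, and so does C8-C6. C6-C3 rises to a double bond. The triple bond C2-C7 drops to a double bond.

What stands at the product end? `O=C1O[C@:9]2(c3ccccc3)[CH:3]=[CH:6][C@H:8]1[CH:2]=[C:7]2CO` is a bicyclic lactone. C9 and C8 are its bridgeheads, and three bridges of two atoms each join them: the ring oxygen with the carbonyl carbon, C3 with C6, and C2 with C7. C9 still bears the phenyl group, and C7 still bears the hydroxymethyl group, now on a double bond.

How far along the path have the two new bonds come at the saddle point?

At B3LYP-D3(BJ)/def2-SVP in the gas phase: electronic energies, counted from the complex of the two partners; a bond's progress is the share made of its change in Wiberg bond order between the path's two ends. The step has a barrier of 24.9 kcal/mol and a reaction energy of -26.8 kcal/mol. The saddle point has C8-C2 at 2.10 Å (bond order 0.40) and C9-C7 at 2.35 Å (bond order 0.28).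

At the saddle point the two forming bonds have come 35% of their way on the mean; its class, 157 steps computed alike, has a median of 33%, with eight of ten from 31% to 35%: this step lies at the upper edge of that span, within a point of its end. These steps split at their median reaction energy, -31.9 kcal/mol: the more downhill half has its saddle points at a median of 32%, the other half at 34%: in this class the bonds have come less far at the saddle points of the more downhill steps; this step is of the less downhill half. Over 154 classes computed alike the classes' saddle points lie at a median of 26% in the most downhill third of the classes, by their median reaction energies (-108.0 kcal/mol to -35.0 kcal/mol), of 39% in the middle third and of 51% in the third at the uphill end (-10.0 kcal/mol to +38.3 kcal/mol); this step's class, at -31.9 kcal/mol, stands in the middle third; for related steps textbooks know this direction, the more downhill the earlier the saddle point, as the Hammond postulate. Within 2 points of the median of this step's class: there lie eight of ten or more of its steps, and so much a next step of the class has to allow for; less far the more downhill that next step is.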